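Notes to self on this step. What the forecaster could see: the two structures, the bonds that change, the level, the medium and the question asked. What it could not see: any number of the calculation.

Partner A is `N[CH:1]=[O:9]`, which bears C1 and O9, and partner B is `C=[CH:7][NH:8]O`, which bears C7 and N8. In partner B, N8 carries a hydroxyl group and sits on C7, the inner carbon of a vinyl group. In partner A, C1 carries an amino group and a double bond to O9. The product has N8 and the amino group both on C1, and O9 on C7. Bonds N8-C1 and C7-O9 form, N8-C7 breaks, and C1-O9 drops to a single bond. The reacting atoms make a ring of four atoms at the transition state.

The forecaster reasoned that this exchange would have to pass through a disfavoured four-centre geometry. It judged the partners poorly matched. It thought that donation from the amino group would deactivate C1 as an electrophile. It reasoned that N8 would be a moderate nucleophile at most because the vinyl group and the hydroxyl oxygen would both pull on its lone pair. C7 was thought to be no electrophile at all toward O9. The forecaster judged that the step would be roughly thermoneutral or endothermic. From that it expected a late transition state, with N8-C7 stretched and N8-C1 already short. It also guessed a barrier and a length for each of these two bonds.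

Now the calculation. The saddle point has a single imaginary frequency of 474i cm-1, and the path runs in one stage. Which bond moves in that mode? C7-O9 makes up 84% of the stretching of the three forming and breaking bonds in the imaginary mode.

Energies next. A convention to keep in mind: energies are given in electronic energy at ωB97M-V/def2-TZVP//B3LYP-D3(BJ)/def2-SVP in the gas phase, unless something else is named, and a barrier is counted from the separated molecules. How is the climb split between the partners? The 33.6 kcal/mol of electronic energy to distort partner A, the 31.9 kcal/mol of electronic energy to distort partner B and the electronic interaction energy of -11.8 kcal/mol between them add up to the barrier of 53.7 kcal/mol in electronic energy above the separated molecules at B3LYP-D3(BJ)/def2-SVP in the gas phase. The height to remember for this step is a barrier of 53.1 kcal/mol in electronic energy above the separated molecules at ωB97M-V/def2-TZVP//B3LYP-D3(BJ)/def2-SVP in the gas phase. The blind forecast of 50.0 kcal/mol for the barrier in electronic energy above the separated molecules at ωB97M-V/def2-TZVP//B3LYP-D3(BJ)/def2-SVP in the gas phase was 3.1 kcal/mol too low.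

Now the changing bonds, one at a time. On the way to N8-C1 measuring 1.45 Å at the product end of the path, the path passes through N8-C1 measuring 1.57 Å at the transition state. The forecast of 1.85 Å for N8-C1 was 0.28 Å too long. The bond that breaks starts from N8-C7 measuring 1.39 Å at the reactant end of the path and reaches N8-C7 measuring 1.56 Å at the transition state. The forecast of 1.95 Å for N8-C7 was 0.39 Å too long. The oxygen side of the ring shows C7-O9 measuring 1.77 Å and C7-O9 measuring 1.36 Å at the product end of the path.

One note on terms: the bond orders are of Wiberg's kind, in the IAO basis and the charges are IAO charges, at B3LYP-D3(BJ)/def2-SVP. How much charge has moved? Partner A has taken up 0.18 e of charge at the transition state, and partner B has given up 0.18 e of charge at the transition state. On the orbital side, the gap from the HOMO of partner B to the LUMO of partner A at B3LYP-D3(BJ)/def2-SVP, 6.6 eV, is smaller than the gap from the HOMO of partner A to the LUMO of partner B at B3LYP-D3(BJ)/def2-SVP, 7.7 eV.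

How far has each bond come? N8-C1 has covered 76% of the way to its product bond order at the transition state, C7-O9 has covered 46% of the way to its product bond order, and N8-C7 has covered 29% of the way to its product bond order. On average the three forming and breaking bonds stand at 50% of their change in bond order. The blind forecast that the transition state would be late does not hold: this is a central transition state.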